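Student: When somebody quotes the barrier of this rearrangement, which number is meant?

Tutor: Look at the drawn structures before any number. The reactant is `CO[Si](OC)(OC)/[CH:3]=[CH:8]/[CH2:4][O:9][C:6]#[N:7]`. C3 carries the trimethoxysilyl group and is doubly bonded to C8. C8 is joined to the methylene C4, and C4 hangs on O9, the oxygen of the cyanate group, which continues through C6 to N7. In the product `CO[Si](OC)(OC)[C@H:3]([CH:8]=[CH2:4])[N:7]=[C:6]=[O:9]` the nitrogen sits on C3. So N7-C3 forms and O9-C4 breaks. C8-C3 drops to a single bond, C6-N7 drops from a triple to a double bond, and C4-C8 and O9-C6 each rise to a double bond. The reacting atoms form a ring of six atoms at the transition state.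

From the structures alone, the forecaster reasoned that turning a cyanate into an isocyanate should release a good deal of energy. It thought the loss of the silicon-bearing internal alkene would trim that gain without removing it. The forecaster argued that the breaking bond to oxygen should be weak and the new bond to nitrogen strong. The climb was therefore expected to be easy, and the silyl group on C3 was expected to ease it a little further.

Now we need a convention: unless something else is named, an energy here is an electronic energy at ωB97M-V/def2-TZVP on geometries from B3LYP-D3(BJ)/def2-SVP in the gas phase, and a barrier is counted from the minimum at the reactant end of the path. For this saddle point the calculation finds a barrier of 18.3 kcal/mol in electronic energy above the minimum at the reactant end of the path at ωB97M-V/def2-TZVP//B3LYP-D3(BJ)/def2-SVP in the gas phase. The blind forecast of 21.0 kcal/mol for the barrier in electronic energy above the minimum at the reactant end of the path at ωB97M-V/def2-TZVP//B3LYP-D3(BJ)/def2-SVP in the gas phase lies 2.7 kcal/mol over the calculated value. On the energy of reaction, the blind forecast of -25.0 kcal/mol for the reaction energy in electronic energy between the minima at the two ends of the path at ωB97M-V/def2-TZVP//B3LYP-D3(BJ)/def2-SVP in the gas phase lies 2.1 kcal/mol under the calculated value.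

Next, walk through the kinds of energy. With the vibrational ground level included, going from electronic energy to electronic energy with zero-point energy at B3LYP-D3(BJ)/def2-SVP in the gas phase lowers the barrier, counted from the minimum at the reactant end of the path, by 1.1 kcal/mol. Then comes the enthalpy: going from electronic energy to enthalpy at B3LYP-D3(BJ)/def2-SVP in the gas phase lowers the barrier, counted from the minimum at the reactant end of the path, by 1.5 kcal/mol. For the harmonic free energy, going from electronic energy to free energy (harmonic, 1 atm) at B3LYP-D3(BJ)/def2-SVP in the gas phase raises the barrier, counted from the minimum at the reactant end of the path, by 1.7 kcal/mol. The treatment after Grimme gives each vibration an entropy between that of a harmonic oscillator and that of a free rotor, closer to the rotor the softer the vibration is, while zero-point energy and enthalpy stay harmonic. With it, the same saddle point has a barrier of 18.6 kcal/mol in free energy (low modes after Grimme, 1 M) above the minimum at the reactant end of the path at ωB97M-V/def2-TZVP//B3LYP-D3(BJ)/def2-SVP in the gas phase.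

Finally, keep the geometries and change the level: the barrier in electronic energy above the minimum at the reactant end of the path in the gas phase, always with the saddle point and the minima on both sides as optimised at B3LYP-D3(BJ)/def2-SVP, comes to 13.3 kcal/mol at B3LYP-D3(BJ)/def2-SVP, 11.7 kcal/mol at B3LYP-D3(BJ)/def2-TZVP, 22.0 kcal/mol at M06-2X/6-31G(d), 15.7 kcal/mol at PBE0-D3(BJ)/def2-TZVP and 18.3 kcal/mol at ωB97M-V/def2-TZVP.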